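Look at the reaction as drawn, `COC[C:2]1=[CH:9][CH2:7][S:8](=O)(=O)[C@H:3]1C>>COC/[C:2]([CH:9]=[CH2:7])=[CH:3]\C.O=[S:8]=O`, and start with what sits on and next to the atoms that change. C2 carries a methoxymethyl group and stands in a double bond to C9, which bears one hydrogen. C3, the neighbour of C2, carries a methyl group and one hydrogen, and the drawing gives it a defined configuration. C7 is a methylene carbon. S8 carries two oxygens and is joined to both C3 and C7.

The step drawn here, read from left to right, is a cheletropic loss of sulfur dioxide from a 3-sulfolene to a diene.

What does the ring look like? Count round it: C2, C9, C7, S8, C3 and back to C2, a five-membered ring of four carbons and one sulfur. Are the two carbon-sulfur bonds alike as drawn? They are different: on one side S8 is joined to a carbon with a methyl group, next to the methoxymethyl-bearing C2; on the other side it is joined to a methylene carbon, next to C9.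

Which bonds change? Two bonds break, C7-S8 and C3-S8, and S8 ends up with its two oxygens as free sulfur dioxide, `O=S=O`. The two sulfur-oxygen bonds stay as drawn. And the four carbons? They make up the open chain `[CH2:7]=[CH:9]/[C:2](=[CH:3]/C)COC`: C7-C9 rises to a double bond, C2-C3 rises to a double bond, and C9-C2 drops to a single bond. C7 is now a methylene end. C3 now bears its methyl group and one hydrogen at a double bond, and the drawing places that methyl group cis to the methoxymethyl group on C2.

In this class one molecule passes through the saddle point; level, geometries and harmonic frequencies: B3LYP-D3(BJ)/def2-SVP, gas phase; both barriers count from the reactant at its lowest located minimum. The energy that vibrations keep at absolute zero, the zero-point energy, differs between starting point and saddle point: that difference is added. A correction of -2.1 kcal/mol leads from 19.6 kcal/mol in electronic energy to 17.5 kcal/mol with zero-point energy. 488 reactions counted for the class: a median correction of -2.0 kcal/mol, four in five between -2.2 kcal/mol and -1.7 kcal/mol. What to try on a further reaction of the class: take off 2.0 kcal/mol, allow a margin of 0.3 kcal/mol; at least four cases in five stayed inside that. What the median correction gives here, 17.6 kcal/mol, misses the computed 17.5 kcal/mol by 0.1 kcal/mol: inside the margin.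

How often such an estimate holds was counted on some computed cases of the class; for further cases it may hold less often.

B3LYP-D3(BJ)/def2-SVP puts this step's electronic barrier too low: on the same geometries ωB97M-V/def2-TZVP gives 34.3 kcal/mol.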